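Student: Which bonds change in this step, and how do its two sides compare?

Tutor: Start with the groups at the reacting atoms, as the drawing has them: `C/[CH:6]=[C:9](\CC#N)[O:8][B:7](C)C.C[CH:2]=[O:5]>>C[C@@H:6]([C:9](CC#N)=[O:8])[C@@H:2](C)[O:5][B:7](C)C`. The step drawn here, read from left to right, is an aldol addition of a boron enolate to an aldehyde over a ring of six in which boron passes from the enolate's oxygen to the aldehyde's. The enolate `C/[CH:6]=[C:9](\CC#N)[O:8][B:7](C)C` has a double bond between C6 and C9. C6 bears a methyl group and one hydrogen. C9 bears a cyanomethyl group and O8, and O8 is joined to B7, which carries two methyl groups. The aldehyde `C[CH:2]=[O:5]` is acetaldehyde: C2 bears a methyl group and one hydrogen, and O5 is double-bonded to C2. The product `C[B:7](C)[O:5][C@H:2](C)[C@@H:6](C)[C:9](=[O:8])CC#N` is one molecule, a ketone. Two bonds are new on the product side: C6-C2, between a carbon of the enolate and the carbonyl carbon of the aldehyde, and B7-O5. O8-B7 is gone. C9-O8 rises to a double bond, the carbonyl group of the ketone. C6-C9 drops to a single bond, and O5-C2 drops to a single bond. The enolate's double bond is drawn with a defined geometry, and C6 and C2 are each drawn as stereocentres with a defined configuration in the product.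

In this class two molecules become one; the level is B3LYP-D3(BJ)/def2-SVP in the gas phase, for geometries and harmonic frequencies too; both reaction energies are differences between the separate, relaxed molecules of the two sides, product side less reactant side. The electronic reaction energy of this step, -29.3 kcal/mol, becomes -25.3 kcal/mol with zero-point energy: the correction amounts to +4.0 kcal/mol. The correction is a change in zero-point energy, the energy that every vibration keeps even at absolute zero: two molecules end as one, so free motion has turned into further vibrations, and the product side holds more zero-point energy. Leaving the class aside and counting all 22,029 computed steps in which two molecules become one, none larger than 28 non-hydrogen atoms, the median correction is +4.5 kcal/mol, four in five from +3.4 kcal/mol to +5.6 kcal/mol; for a similar step of a class not counted here: add 4.5 kcal/mol to its electronic reaction energy; margin 1.1 kcal/mol. That count is mostly of cycloadditions, though, and a whole class of any kind can lie outside its margin. In this one class 54 steps are counted: median correction +4.2 kcal/mol, four fifths of them between +3.5 kcal/mol and +4.8 kcal/mol; the step told here stands inside that range. Knowing the class sharpens the estimate: add 4.2 kcal/mol to the electronic reaction energy of a further step to reach the one with zero-point energy, margin 0.7 kcal/mol (how far that range reaches from its median); the margins told here describe the correction's spread, not the reaction energy's accuracy. The coarser rule, worked on this step, gives -24.8 kcal/mol where the calculation has -25.3 kcal/mol: 0.5 kcal/mol apart, inside the coarser rule's margin of 1.1 kcal/mol. With the class's median instead, -29.3 kcal/mol plus 4.2 kcal/mol makes -25.1 kcal/mol, 0.2 kcal/mol away from the computed -25.3 kcal/mol, inside the class's margin of 0.7 kcal/mol; on this step the class's rule is the closer of the two.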